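Which groups sit on or next to the reacting atoms in `[C@@H]1([C@H]2C(=C)C(=O)[C@@H]1C1[C@@]3([C@@H](C(C)(C)CCC3)CCC=1C2)C)[OH:2].c1cc(N2CCCC2)cc[n+:4]1[C:9](C(C)C)=O.CC([O-:5])=O>>C1C[C@]2([C@H](CCC3=C2[C@H]2C(=O)C(=C)[C@@H](C3)[C@@H]2[O:2][C:9](C(C)C)=O)C(C1)(C)C)C.[OH:5]C(C)=O.[n:4]1ccc(N2CCCC2)cc1`? C9 is a carbonyl carbon that bears an isopropyl group and is bonded to N4, the positively charged ring nitrogen. A pyrrolidine ring sits on the pyridinium ring, at the position opposite N4. O2 is the hydroxyl oxygen of the substrate, on a ring carbon that bears one hydrogen, and H2 is its hydroxyl hydrogen. O5 is the negatively charged oxygen of the acetate.

Which bonds change? O2-C9 and H2-O5 form, while C9-N4 and O2-H2 break. In the products O2 carries the acyl group as an ester, O5 carries the former H2 in acetic acid, and the pyrrolidinopyridine is neutral. The change drawn is an acyl transfer from an acyl pyridinium ion to an alcohol, with a carboxylate taking the proton.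

What should the structures lead one to anticipate? The forecaster had the structures, the changing bonds, the method and the questions, but no number. The forecaster pictured the reactants in the gas phase as a tight ion pair. It reasoned that charge would be neutralised as the proton moved and the acyl group transferred. It thought this would keep the barrier down. The forecaster argued that the branched isobutyryl group and the secondary alcohol on its rigid frame would raise the barrier somewhat.

The forecaster expected the bond from C9 to the pyridine nitrogen to be clearly stretched at the saddle point. It reasoned that this bond should remain partly intact, since loss of the pyridine would come after the oxygen attack. The forecaster argued that acetate would be a strong base in the gas phase. It expected O2-H2 to be markedly elongated, since O2 could bond effectively to C9 only once it had become alkoxide-like.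

How long are the changing bonds? The reactants show C9-N4 of length 1.47 Å at the path's start and an O2-H2 distance of 1.00 Å at the path's start. The optimised saddle point shows an O2-C9 length of 1.95 Å and H2-O5 at 1.11 Å and C9-N4 at 1.54 Å and O2-H2 at 1.34 Å. The product shows O2-C9 measuring 1.37 Å at the product end and an H2-O5 distance of 0.98 Å at the end of the path. On the bond to the pyridine nitrogen, the blind guess of 1.72 Å for C9-N4 at the saddle point came out 0.18 Å too long. The forecast of 1.22 Å for O2-H2 came out 0.12 Å too short.

What do the bond orders say? Wiberg bond orders stem from GFN2-xTB. For the bonds that form, the saddle point carries an O2-C9 bond order of 0.33 in the transition state beside an H2-O5 bond order of 0.57. For the bonds that break, the same structure has a C9-N4 bond order of 0.81 and an O2-H2 bond order of 0.26.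

How high does the barrier lie? The source of both geometries and energies is a neural network potential named OrbMol v2. The potential imitates ωB97M-V/def2-TZVPD. Each electronic energy carries a correction from a small network trained on similar steps at the potential's target DFT level. Energies are gas-phase electronic energy, measured from the reactant-side minimum; at the reactant end the molecules form one complex. The calculation arrives at a barrier of 12.0 kcal/mol. The blind forecast of 13.0 kcal/mol for the barrier turned out 1.0 kcal/mol too high. The start is one located arrangement of the partners, in one conformer, which need not be the lowest.

Where does the step finish? The computed answer is a reaction energy that comes to -14.7 kcal/mol between the minima at either end, where the products stay together as one complex. Electronic energies hold no zero-point energy, and a hydrogen moves in this step. At the end of this path the pyridine has left the carbon; a shallow tetrahedral adduct on the way is not ruled out at the reference level.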